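`O=c1o[cH:5][cH:3][cH:6][cH:9]1.C1CC1[CH:4]=[CH2:2]>>O=C1O[C@H:5]2[CH:3]=[CH:6][C@@H:9]1[CH2:2][C@H:4]2C1CC1`

`O=c1o[cH:5][cH:3][cH:6][cH:9]1.c1cc([CH:4]=[CH2:2])cs1>>O=C1O[C@@H:5]2[CH:3]=[CH:6][C@H:9]1[CH2:2][C@@H:4]2c1ccsc1`

One class holds both reactions shown: taken from left to right as drawn, either one is a Diels-Alder reaction of a 2-pyrone with an alkene.

Both reactions start from the same pyrone, whose ring runs from the ring oxygen through C5, C3, C6 and C9 to the carbonyl carbon, with double bonds drawn between C3 and C5 and between C6 and C9. Beside it, each left-hand side holds an alkene whose terminal methylene carbon C2 is doubly bonded to C4. Each right-hand side is one bridged bicyclic lactone. Two bonds are new there: C9-C2 forms between the methylene carbon and the ring carbon attached to the carbonyl carbon, and C5-C4 forms between the substituted alkene carbon and the ring carbon attached to the ring oxygen. C3-C5 drops to a single bond, C9-C6 drops to a single bond, C2-C4 drops to a single bond, and C6-C3 rises to a double bond. C5 and C9 become the bridgeheads. The one group changed is the substituent on C4: a cyclopropyl group in the cyclopropyl member, a 3-thienyl group in the 3-thienyl member. On the left-hand side it stands on an alkene carbon whose bonds change; on the right-hand side it stands on that same atom, now a ring carbon bonded to C2 and C5.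

The structures of reactants and products were optimised once, in the gas phase, and both media use them; a reaction energy is, for both members, the difference between the separate, relaxed molecules of the two sides, left-hand side subtracted from right-hand side; lower means more negative or less positive, and a lower member is named only where the two differ by more than 1.0 kcal/mol; the reaction energies compared are electronic ones, from the single level B3LYP-D3(BJ)/def2-SVP.

For the reaction energy in the gas phase the calculation returns -25.5 kcal/mol for the cyclopropyl member and -23.1 kcal/mol for the 3-thienyl member; the difference comes to 2.4 kcal/mol, and the lower value belongs to the cyclopropyl member.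

Taken in a conductor-like polarizable continuum model of acetonitrile, the reaction energy is -24.5 kcal/mol in the cyclopropyl member's case and -21.8 kcal/mol in the 3-thienyl member's; the cyclopropyl member's reaction energy is the lower of the two, by 2.7 kcal/mol.

The 3-thienyl member's reaction energy less the cyclopropyl member's equals the energy of an exchange on paper, in which the 3-thienyl member's reaction runs forwards and the cyclopropyl member's backwards.

On going from the gas phase to the conductor-like model of acetonitrile the reaction energy of the cyclopropyl member shifts by +1.0 kcal/mol, the one of the 3-thienyl member by +1.3 kcal/mol; with its sign, the difference is +2.4 kcal/mol before and +2.7 kcal/mol after the change, 0.3 kcal/mol apart.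

From 125 reactions of this class 178 pairs were formed and counted: signs aside, the median is 1.0 kcal/mol for a reaction energy's shift and 0.4 kcal/mol for a difference's change, and 0.8 kcal/mol bounds the change in eight pairs out of ten; a lower member is named in the gas phase in 124 pairs; in the conductor-like model of acetonitrile that member stays lower in 115, gives way in none, and the call is too close in 9; this pair is part of that count.

Looking ahead to the next pair of this class, estimate the difference in the conductor-like model of acetonitrile by the one in the gas phase; eight times out of ten the two lie within 0.8 kcal/mol; the ranking is kept in 115 of 124 ranked pairs; single reaction energies are shifted at least twice as much, 1.0 kcal/mol against 0.4 kcal/mol in the median; what is measured is the change of medium, not the error of the continuum model.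

The rule, applied to this pair, misses by 0.3 kcal/mol, within the 0.8 kcal/mol allowed; in the gas phase as in the conductor-like model of acetonitrile, the lower reaction energy belongs to the cyclopropyl member.

How often such an estimate holds was counted on some computed cases of the class; for further cases it may hold less often.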